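The bonds to be made and broken, named by their atom labels, can be read from the labelled reaction `C[CH2:3][C:2](C)(CN[CH:7]=[O:6])[OH:4]>>C[CH2:3][CH:7](NC[C:2](C)=[O:4])[OH:6]`. Sorted by what happens to the bonds, this step stands with steps that start from one molecule, from two public data sets, recomputed alike, in which likewise a carbon-carbon bond forms, a hydrogen-oxygen bond forms, a carbon-carbon bond breaks, a hydrogen-oxygen bond breaks, a carbon-oxygen single bond becomes a double bond and a carbon-oxygen double bond becomes a single bond. In the steps of one class the same bonds change and the same ones share an atom; the members have at most 10 non-hydrogen atoms. The reactant is a tertiary alcohol linked through a methylene group to the nitrogen of a formamide. C2 carries the hydroxyl group O4-H4, a methyl group, that methylene group and C3. C3 is the methylene carbon of an ethyl group, bearing two hydrogens and the terminal methyl group. C7 is the formyl carbon, bearing one hydrogen and the amide nitrogen, with O6 attached by a double bond. Two bonds form and two break. C3-C2 breaks and C7-C3 forms, which transfers the ethyl group from C2 to C7. O4-H4 breaks and O6-H4 forms, which transfers H4 from one oxygen to the other. C2-O4 rises to a double bond and C7-O6 drops to a single bond. At the transition state, the reacting atoms C2, C3, C7, O6, H4 and O4 form a ring of six atoms. The product is a ketone at C2 and a hemiaminal at C7, where the carbon bears the ethyl group, the new hydroxyl group, one hydrogen and the nitrogen. On geometries from B3LYP-D3(BJ)/def2-SVP throughout: electronic energies in the gas phase, with barriers from the minimum at the reactant end of the path. This step's barrier is 87.3 kcal/mol at M06-2X/def2-TZVP and 87.5 kcal/mol at ωB97M-V/def2-TZVP: it moves by +0.2 kcal/mol. The 178 steps of its class computed alike show +0.4 kcal/mol in the median for that change, eight of ten between -0.5 kcal/mol and +2.2 kcal/mol: this step lies inside that span. The class's median move is small, +0.4 kcal/mol, so it is the allowance that counts; what carries over to a next step computed alike is the barrier at M06-2X/def2-TZVP plus the class's median, with an allowance of 1.8 kcal/mol, as an estimate of the barrier at ωB97M-V/def2-TZVP: in the class itself that held for eight of ten or more of the steps. With nothing added this step's barriers at M06-2X/def2-TZVP and at ωB97M-V/def2-TZVP lie 0.2 kcal/mol apart; adding the median gives 87.7 kcal/mol and leaves 0.2 kcal/mol: within the allowance. The 178 steps counted include this step.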